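`[H]/[O+:2]=[C-:3]/[CH:8]=C\C`

At the saddle point the reacting atoms C3, C8 and H8 form a ring of three atoms, and every change of the step takes place in or beside that ring. The reactant `[H]/[O+:2]=[C-:3]/[CH:8]=C\C` carries H8 on C8, the carbon next to C3, and C3 is drawn with a negative formal charge beside the positively charged O2. In the product `CC=[C:8]=[CH:3][OH:2]` the former H8 stands on C3. The whole step reads `[H]/[O+:2]=[C-:3]/[CH:8]=C\C>>CC=[C:8]=[CH:3][OH:2]`. C8-H8 breaks and C3-H8 forms, a shift of one hydrogen between two neighbouring carbon atoms. C3-O2 drops to a single bond, and C3-C8 rises to a double bond, which leaves C8 as the middle carbon of two cumulated double bonds and O2 as a plain hydroxyl oxygen. The formal charges of the reactant are gone in the product.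

The saddle point and the minima on both sides of it were optimised at B3LYP-D3(BJ)/def2-SVP in the gas phase; the other levels are single points on these structures. How high is the climb for a hydrogen that has to cross this ring? How does the answer move when the dispersion term is left out, and when the level is changed? As a convention, what follows is electronic energy at B3LYP-D3(BJ)/def2-SVP in the gas phase wherever nothing else is named, with each barrier counted from the minimum at the reactant end of the path.

The shifts come before the barriers. For the dispersion term, at B3LYP-D3(BJ)/def2-SVP, in electronic energy, the D3(BJ) dispersion term moves the barrier, counted from the minimum at the reactant end of the path, by 0.5 kcal/mol, which counts as about the same. Next in the series of levels, in electronic energy in the gas phase, the change from B3LYP-D3(BJ)/def2-SVP to M06-2X/def2-TZVP//B3LYP-D3(BJ)/def2-SVP moves the barrier, counted from the minimum at the reactant end of the path, by 0.4 kcal/mol, which counts as about the same. For the third of the other levels, in electronic energy in the gas phase, the change from B3LYP-D3(BJ)/def2-SVP to ωB97M-V/def2-TZVP//B3LYP-D3(BJ)/def2-SVP raises the barrier, counted from the minimum at the reactant end of the path, by 1.4 kcal/mol.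

Then the barriers themselves, in the same order of levels. The geometry's own level gives a barrier in electronic energy above the minimum at the reactant end of the path at B3LYP-D3(BJ)/def2-SVP in the gas phase that comes to 32.9 kcal/mol. With the dispersion term left out the calculation finds a barrier in electronic energy above the minimum at the reactant end of the path at B3LYP/def2-SVP//B3LYP-D3(BJ)/def2-SVP in the gas phase that comes to 32.5 kcal/mol. The next single point yields a barrier in electronic energy above the minimum at the reactant end of the path at M06-2X/def2-TZVP//B3LYP-D3(BJ)/def2-SVP in the gas phase that comes to 32.5 kcal/mol. The series closes with a barrier in electronic energy above the minimum at the reactant end of the path at ωB97M-V/def2-TZVP//B3LYP-D3(BJ)/def2-SVP in the gas phase that comes to 34.3 kcal/mol.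

What does the step return once H8 has arrived on C3? The optimised minima give a reaction energy of -21.9 kcal/mol in electronic energy between the minima at the two ends of the path at B3LYP-D3(BJ)/def2-SVP in the gas phase. The calculation free of the dispersion term has a reaction energy of -22.4 kcal/mol in electronic energy between the minima at the two ends of the path at B3LYP/def2-SVP//B3LYP-D3(BJ)/def2-SVP in the gas phase. After it comes a reaction energy of -23.1 kcal/mol in electronic energy between the minima at the two ends of the path at M06-2X/def2-TZVP//B3LYP-D3(BJ)/def2-SVP in the gas phase. The remaining single point has a reaction energy of -20.1 kcal/mol in electronic energy between the minima at the two ends of the path at ωB97M-V/def2-TZVP//B3LYP-D3(BJ)/def2-SVP in the gas phase.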